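`CCOC(=O)C[N+:1]([B-:4](F)(F)[CH2:9][CH:8]=[CH2:3])=[CH2:7]`

The ring of atoms in which the bonds change has six members, N1, B4, C9, C8, C3 and C7, and it can be read from the reaction as drawn: `CCOC(=O)C[N+:1]([B-:4](F)(F)[CH2:9][CH:8]=[CH2:3])=[CH2:7]>>CCOC(=O)C[N:1]([B:4](F)F)[CH2:7][CH2:3][CH:8]=[CH2:9]`. As drawn, from left to right, this step is a transfer of the allyl group from boron to the imine carbon within the adduct of an allylborane with an imine, over a ring of six, giving an aminoborane. The left side is one molecule with formal charges of opposite sign on adjacent atoms, plus on N1 and minus on B4. B4 carries two fluorine atoms and the allyl group, which is bound through C9 and runs through C8 to the terminal methylene carbon C3. N1 carries a methylene group that bears an ethyl ester, and it is doubly bonded to C7, an unsubstituted methylene carbon. The right side is also one molecule, an aminoborane with neither formal charge, in which N1 carries an open chain of four carbons, C7, C3, C8 and C9, that ends in a terminal double bond. B4 on this side has three bonds and is part of no ring. Between the two sides, C3-C7 forms, and this new bond joins the two methylene carbons C3 and C7. C9-B4 breaks. C8-C9 rises to a double bond, while C3-C8 drops to a single bond, and N1-C7 drops to a single bond as well. Energies, geometries and harmonic frequencies alike come from B3LYP-D3(BJ)/def2-SVP, gas phase; for both reaction energies the reactant side's energy is taken off the product side's: a difference between the reactant and the product, each at its lowest located minimum; the class is one in which one molecule becomes another. For this step the calculation gives a reaction energy of -26.0 kcal/mol in electronic energy and of -24.1 kcal/mol with zero-point energy: its correction is +1.9 kcal/mol. Every vibration keeps some energy even at absolute zero, its zero-point energy; no molecule is gained or lost here, so the correction reflects stiffer or softer vibrations, not more or fewer of them. Whatever the class, over 14,077 computed steps in which one molecule becomes another, the largest with 26 non-hydrogen atoms, the median correction is 0.0 kcal/mol, four in five from -0.9 kcal/mol to +1.8 kcal/mol; where no class is known, nothing is added to the electronic reaction energy; keep a margin of 1.8 kcal/mol. Narrowed to this class (42 counted steps) the median correction is +1.8 kcal/mol and four in five fall between +1.4 kcal/mol and +2.2 kcal/mol; this step's own correction lies inside that range. The reaction energy with zero-point energy of a further step of this class is estimated by its electronic reaction energy plus 1.8 kcal/mol, the margin being 0.4 kcal/mol, as far as that range reaches from the median; the margins told here describe the correction's spread, not the reaction energy's accuracy. Here the rule by the count of molecules leaves -26.0 kcal/mol as it stands, and the calculation gives -24.1 kcal/mol: a gap of 1.9 kcal/mol, outside that rule's margin of 1.8 kcal/mol. The class's rule on this step: -26.0 kcal/mol plus 1.8 kcal/mol gives -24.2 kcal/mol, 0.1 kcal/mol from the computed -24.1 kcal/mol, inside the class's margin of 0.4 kcal/mol; the nearer estimate is the class's.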